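`C[SiH:8](C)[C@H:1]1[CH:4]=[CH:7][CH:3]=[C:5]1c1ccoc1`

Si8-C5 has to be made and Si8-C1 has to be broken in the reaction as drawn, `C[SiH:8](C)[C@H:1]1[CH:4]=[CH:7][CH:3]=[C:5]1c1ccoc1>>C[SiH:8](C)[C@@:5]1(c2ccoc2)[CH:1]=[CH:4][CH:7]=[CH:3]1`. As drawn, from left to right, this step is a [1,5]-sigmatropic shift of a silyl group around a cyclopentadiene ring.

What is the reactant? It is built on a cyclopentadiene, a five-membered carbon ring. Going round the ring, the atoms stand in the sequence C1, C4, C7, C3, C5, and C5 is bonded back to C1. The double bonds as drawn are C7-C4 and C5-C3.

What sits on the reacting atoms? C1 is the saturated ring atom, with a defined configuration as drawn. It bears one hydrogen and a dimethylsilyl group, attached through Si8, which also carries its own hydrogen. C5 bears no hydrogen. Its substituent is a furan ring, attached through a carbon one atom removed from the ring oxygen. C3, C7 and C4 each bear one hydrogen.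

How far apart do the two ends of the shift lie? C1 and C5 are direct neighbours in the ring, so Si8 passes from one ring carbon to the next one. The furan ring stays on C5 and none of its bonds changes, and Si8 keeps both methyl groups and its hydrogen.

What is new in the product? C1-C4 rises to a double bond and C3-C7 rises to a double bond, while C5-C3 drops to a single bond and C7-C4 drops to a single bond. C5 is now the saturated ring atom, bearing Si8 and the furan ring, and C1 is an alkene carbon whose one substituent is its hydrogen.

Electronic energies in the gas phase, barriers from the reactant at its lowest located minimum; both levels on geometries from B3LYP-D3(BJ)/def2-SVP. At B3LYP-D3(BJ)/def2-SVP this step's barrier is 18.1 kcal/mol, at ωB97M-V/def2-TZVP 15.7 kcal/mol: a move by -2.4 kcal/mol. Over 212 steps of the class, computed alike, that change has a median of -1.7 kcal/mol; its middle eight tenths run from -2.6 kcal/mol to -1.3 kcal/mol: this step lies inside that span. Add the class's median to a barrier at B3LYP-D3(BJ)/def2-SVP: in eight of ten or more of these steps the sum lay within 0.9 kcal/mol of the barrier at ωB97M-V/def2-TZVP; on a next step of the class allow for as much. Held against this step: the sum, 16.4 kcal/mol, lies 0.7 kcal/mol from the barrier at ωB97M-V/def2-TZVP, 15.7 kcal/mol: inside the allowance.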